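The step is drawn as `c1(S[C@@H](c2ccc(cc2)Cl)[CH2:8])[nH]cnn1.[CH:6](C(OC)=O)=[CH2:3]>>c1([C@@H]([CH2:8][CH2:3][CH:6]C(=O)OC)Sc2[nH]cnn2)ccc(cc1)Cl`. C8 is a methylene carbon bearing an unpaired electron, and its only carbon neighbour is a stereocentre that carries a sulfur-linked triazole ring and a chlorophenyl ring. C3 is the unsubstituted methylene end of the alkene in the methyl acrylate; C6, its other end, carries the ester group. What happens here is an attack of a carbon radical on an alkene that carries an acceptor group. As drawn, one bond forms, C8-C3, and C3-C6 becomes a single bond. In the product, C6 bears the unpaired electron, next to the ester group, and the bonds of the stereocentre are drawn unchanged.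

How long is the forming bond at the transition state, and how far has the alkene bond stretched there? The computed geometry has a C8-C3 length of 2.29 Å at the saddle point and C3-C6 measuring 1.35 Å in the transition structure. The flanking structures have C3-C6 at 1.33 Å at the path's start and C3-C6 measuring 1.48 Å at the product end of the path. The new bond appears with a C8-C3 distance of 1.54 Å at the product end of the path.

How high is the climb to this saddle point? Gas-phase free energy (298 K, 1 atm, low modes after Grimme) is meant, measured from the partners' complex. Behind both energies and geometries stands OrbMol v2 (a neural network potential). The calculation returns a 7.9 kcal/mol barrier for the addition. And where does the step finish? The calculation assigns the step a -22.9 kcal/mol reaction energy between the minima at either end. The barrier is counted from one arrangement and conformer of the partners, and a lower one may exist. The potential was built to copy ωB97M-V with def2-TZVPD.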